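I start with what is drawn. The nitro member is `c1ccc([N+:6](=[CH2:2])[O-:4])cc1.O=[N+]([O-])[CH:7]=[CH2:8]>>O=[N+]([O-])[C@H:7]1[CH2:2][N:6](c2ccccc2)[O:4][CH2:8]1`. The formyl member keeps the same dipole, `C=[N+]([O-])c1ccccc1`, and takes `C=CC=O` as its alkene.

In the dipole, C2 is double-bonded to N6. N6 carries a formal plus charge, the phenyl ring and O4, and O4 carries a formal minus charge. In the alkene, C7 is double-bonded to C8. C8 has two hydrogens. C7 has one hydrogen and the group that varies: nitro in one member, formyl in the other.

Now the bonds. C2-C7 forms. O4-C8 forms. C2-N6 drops to a single bond, and C7-C8 drops to a single bond. The product has a ring of five atoms: C2, N6, O4, C8 and C7.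

I place the change. It sits directly on C7, an atom that gains a bond. C8, the atom that takes up O4, is its neighbour.

That leaves me three questions. What does the swap from formyl to nitro do to the barrier? Does C2-C7 answer to the swap, right at the group, and what of O4-C8, one atom away? Where does each step end?

I fix the terms for the energies: the level is ωB97M-V/def2-TZVP//B3LYP-D3(BJ)/def2-SVP in the gas phase, the energies are given in electronic energy and a barrier is counted from the separated molecules, unless something else is named. The barrier comes next. In the calculation, from the formyl member to the nitro member the barrier in electronic energy above the separated molecules at ωB97M-V/def2-TZVP//B3LYP-D3(BJ)/def2-SVP in the gas phase goes down by 1.9 kcal/mol, from 4.6 kcal/mol to 2.7 kcal/mol.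

I turn to the two transition states. In each, the reacting atoms form a ring of five atoms, and each is endo. The formyl member is also s-trans. Where on the path do they stand? The calculation finds that the transition state is early in both members.

I go to the bonds, starting at C2-C7, where the group sits, and then O4-C8. For these, bond orders are Wiberg bond orders in the IAO basis, at B3LYP-D3(BJ)/def2-SVP. How long is each bond, how far has each come, and how evenly do they move? In the optimised structures, the two members are about the same in the C2-C7 distance, the O4-C8 distance, the mean share of their change in bond order that the two forming bonds have made and the synchronicity, all at the transition state.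

I go on to the end of the step. For the products, the reaction energy in electronic energy between the separate, relaxed molecules of the two sides at ωB97M-V/def2-TZVP//B3LYP-D3(BJ)/def2-SVP in the gas phase for the nitro member, -39.4 kcal/mol, is lower than that for the formyl member, -35.9 kcal/mol.

I take one more look at the barrier, now at the level used for the geometry. There, the barrier in electronic energy above the separated molecules at B3LYP-D3(BJ)/def2-SVP in the gas phase for the nitro member, -3.2 kcal/mol, is lower than that for the formyl member, -0.5 kcal/mol.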